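In the reaction `CC(C)/[CH:7]=[S+:6]/[O-:2].Clc1cccc([CH:8]=[CH2:3])c1>>CC(C)[C@H:7]1[S:6][O:2][C@@H:8](c2cccc(Cl)c2)[CH2:3]1`, an isopropyl group sits on C7, and C7 is doubly bonded to S6. S6 also carries O2, with a formal positive charge on S6 and a formal negative charge on O2. In the alkene partner, C8 bears a phenyl ring with a chlorine on it, while its double-bond partner C3 is a methylene end with no substituent. The step drawn here, read from left to right, is a 1,3-dipolar cycloaddition of a sulfine (a thiocarbonyl oxide) to an alkene. Two bonds form: C7-C3 joins the isopropyl-bearing carbon to the methylene end, and O2-C8 joins the oxygen to the aryl-bearing carbon. C7-S6 drops to a single bond, and so does C3-C8. In the product as drawn, C7, S6, O2, C8 and C3 make a ring of five atoms, with the isopropyl group still on C7 and the chlorophenyl ring still on C8.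

The saddle point and the minima on both sides were optimised at B3LYP-D3(BJ)/def2-SVP in gas phase. At this saddle point the reacting atoms form a ring of five atoms, and the shape is endo. Every other level enters as a single point on those structures. Two questions are open. How high is the barrier, and what is the energy of the step as a whole? And how far do these numbers differ from one level to the next?

What follows is electronic energy at B3LYP-D3(BJ)/def2-SVP in the gas phase wherever nothing else is named, with each barrier counted from the separated molecules. The climb to the saddle point comes out as a barrier in electronic energy above the separated molecules at B3LYP-D3(BJ)/def2-SVP in the gas phase that comes to 3.5 kcal/mol. For the step as a whole, the calculation gives a reaction energy in electronic energy between the separate, relaxed molecules of the two sides at B3LYP-D3(BJ)/def2-SVP in the gas phase that comes to -43.6 kcal/mol.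

What does B3LYP/def2-SVP return on these structures? Its single point yields a barrier in electronic energy above the separated molecules at B3LYP/def2-SVP//B3LYP-D3(BJ)/def2-SVP in the gas phase that comes to 15.3 kcal/mol. The two sides of the step are then separated by a reaction energy in electronic energy between the separate, relaxed molecules of the two sides at B3LYP/def2-SVP//B3LYP-D3(BJ)/def2-SVP in the gas phase that comes to -34.1 kcal/mol. At B3LYP-D3(BJ)/def2-SVP, in electronic energy, the D3(BJ) dispersion term lowers the barrier, counted from the separated molecules, by 11.8 kcal/mol.

The next level to ask about is ωB97X-D/def2-SVP. Here the saddle point stands at a barrier in electronic energy above the separated molecules at ωB97X-D/def2-SVP//B3LYP-D3(BJ)/def2-SVP in the gas phase that comes to 9.5 kcal/mol. The step as a whole comes to a reaction energy in electronic energy between the separate, relaxed molecules of the two sides at ωB97X-D/def2-SVP//B3LYP-D3(BJ)/def2-SVP in the gas phase that comes to -49.9 kcal/mol. In electronic energy in the gas phase, the change from B3LYP-D3(BJ)/def2-SVP to ωB97X-D/def2-SVP//B3LYP-D3(BJ)/def2-SVP raises the barrier, counted from the separated molecules, by 6.0 kcal/mol.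

A final single point yields a barrier in electronic energy above the separated molecules at ωB97M-V/def2-TZVP//B3LYP-D3(BJ)/def2-SVP in the gas phase that comes to 15.3 kcal/mol. For the two sides of the step it has a reaction energy in electronic energy between the separate, relaxed molecules of the two sides at ωB97M-V/def2-TZVP//B3LYP-D3(BJ)/def2-SVP in the gas phase that comes to -35.9 kcal/mol. In electronic energy in the gas phase, the change from B3LYP-D3(BJ)/def2-SVP to ωB97M-V/def2-TZVP//B3LYP-D3(BJ)/def2-SVP raises the barrier, counted from the separated molecules, by 11.8 kcal/mol.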